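Exam question: which bonds change in this step, and how does the step stand in its class? In `C/[CH:2]=[CH:3]/[CH:5]=[CH:7]\[C:4](C=O)=[C:1]=O>>C[C@@H:2]1[CH:3]=[CH:5][CH:7]=[C:4](C=O)[C:1]1=O`, a formyl group sits on C4, which is double-bonded to the ketene carbon C1, and a methyl group sits on C2, the alkene carbon at the other end of the chain. The step drawn here, read from left to right, is a six-electron ring closure of a dienylketene to a cyclohexa-2,4-dienone. The reactant is an open chain of six carbons in a row, C2, C3, C5, C7, C4 and C1, with the methyl group at one end and the ketene oxygen at the other. It has three carbon-carbon double bonds, C3-C2, C7-C5 and C1-C4; C3-C2 is drawn trans, and C7-C5 is drawn cis, with C3 and C4 on the same side of it. The product is a single six-membered ring of carbon atoms. It has a ring ketone at C1, between C2 and C4; C2 bears a hydrogen and the methyl group and is drawn as a stereocentre, and C4 bears the formyl group. The one new bond is C1-C2, which closes the ring, and no bond breaks. C1-C4 drops to a single bond, C3-C2 drops to a single bond and C7-C5 drops to a single bond. C5-C3 rises to a double bond and C4-C7 rises to a double bond. A reaction energy is the difference between the reactant and the product, each at its lowest located minimum; the comparison is of electronic energies in the gas phase; both levels are run on one set of geometries, from B3LYP-D3(BJ)/def2-SVP. At M06-2X/def2-TZVP this step's reaction energy is -20.0 kcal/mol; at ωB97M-V/def2-TZVP it is -22.5 kcal/mol: the reaction energy shifts by -2.5 kcal/mol. Among the 127 steps counted for this class, the same change of level shifts the reaction energy by -2.3 kcal/mol in the median, by -3.1 kcal/mol to -1.8 kcal/mol in eight of ten; this step is among those counted and lies inside that span. As to a further step of the class, take 2.3 kcal/mol off its reaction energy at M06-2X/def2-TZVP to estimate the one at ωB97M-V/def2-TZVP; 0.8 kcal/mol is the margin, that span's farthest reach from its median; the margin is on the shift between the two levels alone, not on how accurate either level is. Applied to this step, the rule turns -20.0 kcal/mol into -22.3 kcal/mol (less 2.3 kcal/mol); the value computed at ωB97M-V/def2-TZVP is -22.5 kcal/mol; the difference, 0.2 kcal/mol, is inside the margin.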